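Start with what the two paths share. Both begin from the same pair of molecules, `COC(C[C:9]#[CH:4])OC` and `C[S:5][OH:3]`. You can read the first one directly: it has a carbon-carbon triple bond at the end of a chain, where C4 carries a hydrogen and C9 is joined to the chain with its two methoxy groups. In the second, a sulfur, S5, carries a methyl group and an oxygen, O3, and O3 carries the hydrogen H3. On both paths O3-H3 breaks, H3 moves to one alkyne carbon, S5 binds the other, and O3 stays on sulfur. C4-C9, drawn triple at the start, is drawn double in each product, and O3-S5 goes from single to double.

So where is the fork? It lies in which carbon receives which atom. One path is `COC(C[C:9]#[CH:4])OC.C[S:5][OH:3]>>COC(C[C:9](=[CH2:4])[S@:5](C)=[O:3])OC`: here C9-S5 forms and C4-H3 forms, and sulfur ends on the carbon that bears the chain. The other path is `COC(C[C:9]#[CH:4])OC.C[S:5][OH:3]>>COC(C/[CH:9]=[CH:4]/[S@:5](C)=[O:3])OC`: here C4-S5 forms and C9-H3 forms, and sulfur ends on the terminal carbon.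

Two questions are open for you. How far have the changing bonds come at each transition state? And what barrier does each path have?

Before you judge how far any bond has come, take this convention: bond orders are Wiberg bond orders in the IAO basis and charges are IAO charges, at B3LYP-D3(BJ)/def2-SVP. Now follow the path that joins S5 to C9. Its saddle point has lengths of 1.46 Å for C4-H3 and 2.38 Å for C9-S5 and 1.16 Å for O3-H3 at the transition state of the sulfur at more substituted carbon path. How does the moving hydrogen stand between its two partners? O3-H3 and C4-H3 are about equally far along at the transition state of the sulfur at more substituted carbon path. Turn to the path that joins S5 to C4, where the optimised structure has lengths of 1.46 Å for C9-H3 and 2.33 Å for C4-S5 and 1.16 Å for O3-H3 at the transition state of the sulfur at less substituted carbon path. Ask again about the hydrogen in transit: O3-H3 and C9-H3 are about equally far along at the transition state of the sulfur at less substituted carbon path.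

Now for the energies, and you need one convention for them: here the level is ωB97M-V/def2-TZVP//B3LYP-D3(BJ)/def2-SVP in the gas phase, energies are told in electronic energy and a barrier is measured from the separated molecules, save where something else is named. How high are the two barriers? From the sulfur at more substituted carbon path to the sulfur at less substituted carbon path the barrier in electronic energy above the separated molecules at ωB97M-V/def2-TZVP//B3LYP-D3(BJ)/def2-SVP in the gas phase goes up by 2.3 kcal/mol, from 12.8 kcal/mol to 15.1 kcal/mol. The verdict of the calculation is plain: the sulfur at more substituted carbon path is favoured over the sulfur at less substituted carbon path, of the paths computed.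

What sets the two transition states apart? Begin with the shared part: the two paths are about the same in the O3-H3 distance, the charge on O3 and the charge on H3, all at the transition state. Next, where does each saddle point lie along its path? The transition state of the sulfur at more substituted carbon path is early, while the transition state of the sulfur at less substituted carbon path is central.

Now look at the charges on the two alkyne carbons. Where sulfur goes to C9, the saddle point carries -0.36 e on C4 at the transition state of the sulfur at more substituted carbon path and -0.02 e on C9. Where sulfur goes to C4, it carries -0.17 e on C9 at the transition state of the sulfur at less substituted carbon path and -0.22 e on C4. And sulfur itself? The charge on S5 at the transition state of the sulfur at more substituted carbon path, 0.61 e, is more negative than that at the transition state of the sulfur at less substituted carbon path, 0.64 e.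

What of the products, `C=C(CC(OC)OC)[S@](C)=O` and `COC(C/C=C/[S@](C)=O)OC`? The reaction energy in electronic energy between the separate, relaxed molecules of the two sides at ωB97M-V/def2-TZVP//B3LYP-D3(BJ)/def2-SVP in the gas phase on the sulfur at less substituted carbon path, -31.2 kcal/mol, is lower than that on the sulfur at more substituted carbon path, -30.1 kcal/mol. Finally, set this beside the gap you have already seen: the barrier in electronic energy above the separated molecules at B3LYP-D3(BJ)/def2-SVP in the gas phase on the sulfur at more substituted carbon path, 6.9 kcal/mol, is lower than that on the sulfur at less substituted carbon path, 9.1 kcal/mol.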